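`CC(=O)c1ccc([C:8]2=[C:6](Cl)[C:7](=[O:10])[C:4](=[O:2])[O:3]2)cc1>>CC(=O)c1ccc([C:8]([C:6](Cl)=[C:7]=[O:10])=[O:3])cc1.[C-:4]#[O+:2]`

`Cl[C:6]1=[C:8](c2ccoc2)[O:3][C:4](=[O:2])[C:7]1=[O:10]>>[O+:2]#[C-:4].Cl[C:6]([C:8](c1ccoc1)=[O:3])=[C:7]=[O:10]`

As drawn, from left to right, either reaction is a loss of carbon monoxide from a furan-2,3-dione to an alpha-oxoketene.

The one change from the 4-acetylphenyl member to the 3-furyl member is the group on C8: in the 4-acetylphenyl member it is a benzene ring with an acetyl group at the position opposite C8, and in the 3-furyl member it is a furan ring joined to C8 through a ring carbon that has no bond to the ring oxygen. The rest of the drawing is the same in both. Each starting material is a five-membered ring made up of O3, C4, C7, C6 and C8. C4 is the lactone carbonyl carbon, with O2 on it. C7 is a ketone carbon, with O10 on it. C6 carries the chlorine and is double-bonded to C8, and O3 links C8 to C4. In both members two bonds break, O3-C4 and C4-C7, and no new bond forms. C4 leaves the ring with O2 as carbon monoxide, and C4-O2 rises to a triple bond. The ring is now an open chain. O3-C8 rises to a double bond, which makes C8 a ketone carbon. C6-C8 drops to a single bond. C7-C6 rises to a double bond, which gives the ketene unit of C6, C7 and O10, with the chlorine still on C6. The changed group is attached to C8, which is no end of either breaking bond but is directly bonded to O3, one end of O3-C4. The products are carbon monoxide and the alpha-oxoketene that carries the group on its C8 ketone.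

The kind of energy and the medium stay the same throughout: electronic energy, in the gas phase; the energies at both levels rest on the geometries optimised at B3LYP-D3(BJ)/def2-SVP; both members' barriers are counted from the reactant at its lowest located minimum; a gap is called only where it is larger than 1.0 kcal/mol.

At B3LYP-D3(BJ)/def2-SVP the calculation gives 35.0 kcal/mol for the 4-acetylphenyl member and 35.5 kcal/mol for the 3-furyl member: the two lie 0.5 kcal/mol apart, too close to call.

At ωB97M-V/def2-TZVP one finds a barrier of 32.6 kcal/mol for the 4-acetylphenyl member and of 33.9 kcal/mol for the 3-furyl member, a gap of 1.3 kcal/mol with the 4-acetylphenyl member as the lower.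

The 4-acetylphenyl member's barrier moves by -2.4 kcal/mol from B3LYP-D3(BJ)/def2-SVP to ωB97M-V/def2-TZVP, the 3-furyl member's by -1.6 kcal/mol; with its sign, as the 3-furyl member's barrier less the 4-acetylphenyl member's, the gap reads +0.5 kcal/mol and then +1.3 kcal/mol: a move of 0.8 kcal/mol.

Among 345 counted pairs that 238 reactions of the class form, the same change of level moves a barrier by 0.7 kcal/mol in the median and a pair's gap by 0.5 kcal/mol, sizes without sign; eight of ten gaps move by 1.9 kcal/mol or less; where the gap is called at B3LYP-D3(BJ)/def2-SVP, in 196 pairs, the order holds at ωB97M-V/def2-TZVP in 171, turns in 2 and is too close to call in 23; the count holds this pair too.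

Should a further pair of this class come up, the gap at ωB97M-V/def2-TZVP is estimated as the gap at B3LYP-D3(BJ)/def2-SVP, plus or minus 1.9 kcal/mol in eight cases of ten; against a gap's 0.5 kcal/mol, a barrier's own median move is 0.7 kcal/mol: more, but not twice as much; how true either level is lies outside these numbers.

Here the gap moves by 0.8 kcal/mol and so lies within the 1.9 kcal/mol that eight of ten keep; the order of the two is too close to call at B3LYP-D3(BJ)/def2-SVP and called at ωB97M-V/def2-TZVP, with the 4-acetylphenyl member the lower.

How often such an estimate holds was counted on some computed cases of the class; for further cases it may hold less often.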